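`C[C:2]1(C)[CH:8]=[C:3](Oc2ccccc2)[CH:5]=[CH:4][S:6]1`

The question is how high the barrier to opening this ring is, how long S6-C2 is at the transition state, and where on the path that transition state lies.

The forecaster could see the structures, the bonds that change, the level and the medium, and it could see no number of the calculation. The step as drawn is `C[C:2]1(C)[CH:8]=[C:3](Oc2ccccc2)[CH:5]=[CH:4][S:6]1>>C[C:2](C)=[CH:8]/[C:3](Oc1ccccc1)=[CH:5]\[CH:4]=[S:6]`. As drawn, from left to right, this step is a six-electron ring opening of a 2H-thiopyran, in which the bond from sulfur to the saturated ring carbon breaks, to an open-chain thiocarbonyl compound with a cis middle double bond. Reading the labels, the ring holds S6, C2, C8, C3, C5 and C4; C2 carries two methyl groups and C3 carries the phenoxy group. S6-C2 breaks, C2-C8 rises to a double bond, C8-C3 drops to a single bond, C3-C5 rises to a double bond, C5-C4 drops to a single bond and S6-C4 rises to a double bond. In the product S6 is bonded to C4 alone, and the chain runs from C2 to S6 through C8, C3, C5 and C4, with the phenoxy group still on C3.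

The forecaster reasoned that stretching the carbon-sulfur single bond would cost less than stretching an analogous carbon-oxygen bond. It reasoned that the new carbon-sulfur double bond would be a poor one. It concluded that the open chain would not be strongly favoured and that the step would be somewhat uphill. The phenoxy group on C3 was thought to lower the barrier mildly. The forecaster reasoned that an uphill opening would have its transition state displaced toward the product. It expected S6-C2 there to be stretched beyond a normal single bond and short of full separation. It guessed a height for the barrier and a length for that bond.

The breaking bond comes next: the calculation has S6-C2 measuring 1.87 Å at the reactant end of the path and S6-C2 measuring 2.59 Å at the transition state. The forecast of 2.40 Å for S6-C2 was 0.19 Å too short. The path runs in one stage, and the transition state has a single imaginary frequency of 248i cm-1.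

The charges are IAO charges and the bond orders are of Wiberg's kind, in the IAO basis, at B3LYP-D3(BJ)/def2-SVP. At the transition state the optimised structure has S6-C2 with a bond order of 0.30 at the transition state and S6-C4 with a bond order of 1.51. Among the carbon-carbon bonds it has C2-C8 with a bond order of 1.45 and C3-C5 with a bond order of 1.33. The same structure also has C8-C3 with a bond order of 1.31 and C5-C4 with a bond order of 1.42. The atoms of the breaking bond carry 0.16 e on S6 at the reactant end of the path and 0.00 e on C2. The same two atoms carry -0.09 e on S6 at the transition state and 0.13 e on C2. How far has the breaking bond come? S6-C2 has made 70% of its change in bond order. The blind forecast that the transition state would be late holds: the saddle point is late.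

Now the energies: what follows is electronic energy at ωB97M-V/def2-TZVP on geometries from B3LYP-D3(BJ)/def2-SVP in the gas phase wherever nothing else is named, with each barrier counted from the minimum at the reactant end of the path. Between the ring and the open chain the calculation places a reaction energy of 19.3 kcal/mol in electronic energy between the minima at the two ends of the path at ωB97M-V/def2-TZVP//B3LYP-D3(BJ)/def2-SVP in the gas phase. Two continuum treatments enter here. Going from the gas phase to the SMD (solvation model based on density) continuum model of acetonitrile at B3LYP-D3(BJ)/def2-SVP, in electronic energy, moves the barrier, counted from the reactant at its lowest located minimum, by 0.8 kcal/mol, which counts as about the same. Going from the gas phase to the SMD (solvation model based on density) continuum model of toluene at B3LYP-D3(BJ)/def2-SVP, in electronic energy, moves the barrier, counted from the reactant at its lowest located minimum, by 0.5 kcal/mol, which counts as about the same. For the height itself, the barrier in electronic energy above the minimum at the reactant end of the path in the gas phase, always with the saddle point and the minima on both sides as optimised at B3LYP-D3(BJ)/def2-SVP, comes to 18.2 kcal/mol at B3LYP-D3(BJ)/def2-SVP, 17.3 kcal/mol at B3LYP/6-31G(d), 24.2 kcal/mol at ωB97X-D/6-311+G(d,p), 24.5 kcal/mol at ωB97X-D/def2-SVP and 26.7 kcal/mol at ωB97M-V/def2-TZVP. The blind forecast of 26.0 kcal/mol for the barrier in electronic energy above the minimum at the reactant end of the path at ωB97M-V/def2-TZVP//B3LYP-D3(BJ)/def2-SVP in the gas phase was 0.7 kcal/mol too low, which counts as a hit.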